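In `C[Si:2](C)(C)[N:8](c1ccc(C#N)cc1)[CH:3]=[O:6]>>C[Si:2](C)(C)[O:6]/[CH:3]=[N:8]/c1ccc(C#N)cc1`, which bonds have to be made and which broken? Si2-O6 forms and Si2-N8 breaks. The step drawn here, read from left to right, is a 1,3-shift of a silyl group from nitrogen to oxygen.

What is the molecule on the left? It is a formamide with a fully substituted nitrogen. N8 has three neighbours: Si2 of a trimethylsilyl group, the formyl carbon C3, and a carbon of a benzene ring. C3 bears one hydrogen and is doubly bonded to O6, which has no other partner. The benzene ring carries a cyano group at the position opposite N8.

What is the molecule on the right? It is an isomer of the first, with the silicon on oxygen. O6 now has two neighbours, Si2 and C3. C3 bears its hydrogen and is doubly bonded to N8. N8 has two neighbours, C3 and the ring carbon, and the cyano group stands opposite it on the ring. Neither molecule carries a formal charge.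

What happens between C3 and its two heteroatoms? N8-C3, drawn single on the left, rises to a double bond. C3-O6, drawn double on the left, drops to a single bond.

What sits at the atom that moves? Si2 carries three methyl groups, and its fourth bond is the one that changes partner. Si2 passes from N8 to O6, the two atoms that flank C3.

Both levels are run on one set of geometries, from B3LYP-D3(BJ)/def2-SVP; each reaction energy is taken between the reactant and the product, each at its lowest located minimum; all energies are electronic energies in the gas phase. From M06-2X/def2-TZVP to ωB97M-V/def2-TZVP this step's reaction energy goes from -1.8 kcal/mol to -0.7 kcal/mol: the reaction energy shifts by +1.1 kcal/mol. Over 198 counted steps of this class, the same change of level shifts the reaction energy by +0.9 kcal/mol in the median, by +0.5 kcal/mol to +1.4 kcal/mol in eight of ten; among those counted, this step lies inside that span. For a further step of this class, the reaction energy at ωB97M-V/def2-TZVP is estimated as the one at M06-2X/def2-TZVP plus 0.9 kcal/mol, allowing 0.5 kcal/mol, that span's farthest reach from its median; the margin tells how well the one level can stand in for the other in this class, not how accurate either is. Worked on this step, -1.8 kcal/mol plus 0.9 kcal/mol makes -0.9 kcal/mol, where ωB97M-V/def2-TZVP gives -0.7 kcal/mol; the difference, 0.2 kcal/mol, is inside the margin.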